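As drawn, `[CH:6]1=[C:5](c2ncco2)CCCC1` is a six-membered carbocycle whose C5 carries an oxazole ring and is doubly bonded to C6, and C6 bears one hydrogen. In `[CH:7]#[N+:4][S-:3]`, N4 stands between C7, which bears one hydrogen, and S3; N4 has the formal positive charge and S3 the formal negative charge. The step as drawn is `[CH:7]#[N+:4][S-:3].c1coc([C:5]2=[CH:6]CCCC2)n1>>c1coc([C@@:5]23CCCC[C@@H:6]2[S:3][N:4]=[CH:7]3)n1`. As drawn, from left to right, this step is a 1,3-dipolar cycloaddition of a nitrile sulfide to an alkene. Two bonds form, C7-C5 and S3-C6, while C5-C6 drops to a single bond and N4-C7 drops from a triple to a double bond.

The forecaster reasoned that the dipole would be intrinsically reactive and would distort little. The trisubstitution of the alkene and the quaternary centre forming at C5 should push the barrier up. The lost conjugation with the oxazole ring should push it up as well. The same ring should also pull the barrier down by lowering the vacant orbital of the alkene. The forecaster reasoned that two new sigma bonds, one carbon-carbon and one carbon-sulfur, would replace the alkene pi bond and the weak pi system of the dipole. That exchange should release energy, though less than with a carbon-oxygen bond. The lost conjugation and the new fused ring junction should trim the gain further.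

The level is ωB97M-V/def2-TZVP//B3LYP-D3(BJ)/def2-SVP in the gas phase and the energies are given in electronic energy, unless something else is named; a barrier is counted from the separated molecules. For this saddle point the calculation finds a barrier in electronic energy above the separated molecules at ωB97M-V/def2-TZVP//B3LYP-D3(BJ)/def2-SVP in the gas phase that comes to 11.1 kcal/mol. On the height of the climb, the blind forecast of 16.0 kcal/mol for the barrier in electronic energy above the separated molecules at ωB97M-V/def2-TZVP//B3LYP-D3(BJ)/def2-SVP in the gas phase was 4.9 kcal/mol too high.

The same saddle point carries other numbers once the kind of energy changes. With zero-point energy counted, the step shows a barrier in electronic energy with zero-point energy above the separated molecules at ωB97M-V/def2-TZVP//B3LYP-D3(BJ)/def2-SVP in the gas phase that comes to 12.4 kcal/mol. Enthalpy comes next, with a barrier in enthalpy above the separated molecules at ωB97M-V/def2-TZVP//B3LYP-D3(BJ)/def2-SVP in the gas phase that comes to 11.6 kcal/mol. The free energy of activation is the free energy of the saddle point minus that of the separated molecules, at a stated temperature and standard state. Its first form here is a barrier in free energy (harmonic, 1 atm) above the separated molecules at ωB97M-V/def2-TZVP//B3LYP-D3(BJ)/def2-SVP in the gas phase that comes to 23.7 kcal/mol. A second treatment of the low modes yields a barrier in free energy (low modes after Grimme, 1 atm) above the separated molecules at ωB97M-V/def2-TZVP//B3LYP-D3(BJ)/def2-SVP in the gas phase that comes to 24.2 kcal/mol. The standard state is the remaining choice. One entry under it is a barrier in free energy (harmonic, 1 M) above the separated molecules at ωB97M-V/def2-TZVP//B3LYP-D3(BJ)/def2-SVP in the gas phase that comes to 21.8 kcal/mol. Its counterpart is a barrier in free energy (low modes after Grimme, 1 M) above the separated molecules at ωB97M-V/def2-TZVP//B3LYP-D3(BJ)/def2-SVP in the gas phase that comes to 22.3 kcal/mol.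

The geometries can stay while the method changes: on the geometries optimised at B3LYP-D3(BJ)/def2-SVP, the saddle point's and those of the minima on both sides, the barrier in electronic energy above the separated molecules in the gas phase comes to 6.9 kcal/mol at B3LYP-D3(BJ)/def2-SVP, 9.5 kcal/mol at B3LYP-D3(BJ)/def2-TZVP, 8.0 kcal/mol at PBE0-D3(BJ)/def2-TZVP, 10.8 kcal/mol at ωB97X-D/def2-SVP and 11.1 kcal/mol at ωB97M-V/def2-TZVP. Taken one by one, set against B3LYP-D3(BJ)/def2-SVP, B3LYP-D3(BJ)/def2-TZVP//B3LYP-D3(BJ)/def2-SVP raises the barrier, counted from the separated molecules, by 2.6 kcal/mol, both in electronic energy in the gas phase. In the same comparison, set against B3LYP-D3(BJ)/def2-SVP, PBE0-D3(BJ)/def2-TZVP//B3LYP-D3(BJ)/def2-SVP raises the barrier, counted from the separated molecules, by 1.1 kcal/mol, both in electronic energy in the gas phase. The third case is that set against B3LYP-D3(BJ)/def2-SVP, ωB97X-D/def2-SVP//B3LYP-D3(BJ)/def2-SVP raises the barrier, counted from the separated molecules, by 3.8 kcal/mol, both in electronic energy in the gas phase.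

The path ends with a -39.2 kcal/mol reaction energy in electronic energy between the minima at the two ends of the path at ωB97M-V/def2-TZVP//B3LYP-D3(BJ)/def2-SVP in the gas phase. The geometry's own method records a -27.8 kcal/mol reaction energy in electronic energy between the minima at the two ends of the path at B3LYP-D3(BJ)/def2-SVP in the gas phase. The step also carries a -48.5 kcal/mol reaction energy in electronic energy between the separate, relaxed molecules of the two sides at ωB97M-V/def2-TZVP//B3LYP-D3(BJ)/def2-SVP in the gas phase. The blind forecast of -40.0 kcal/mol for the reaction energy in electronic energy between the separate, relaxed molecules of the two sides at ωB97M-V/def2-TZVP//B3LYP-D3(BJ)/def2-SVP in the gas phase was 8.5 kcal/mol too high.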